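On the board we have the first reaction, `[H]/N=[CH:12]/C.C=[CH:9][N:3](N)N>>[H]/N=[C:12](/C)[N:3](N)N.C=[CH2:9]`, and the second reaction, `C=[CH:1][CH:6]1[CH2:13][C:8]1(N)O>>N[C:8](O)=[CH2:13].C=[C:1]=[CH2:6]`. Set the imine that trades a hydrogen for a nitrogen beside the vinyl cyclopropane that comes apart into two small molecules: how do their barriers stand against each other in electronic energy, and how do they stand in free energy?

Let us read the first reaction molecule by molecule. On the left stands `[H]/N=[CH:12]/C`, a small imine. Its carbon C12 carries a methyl group and the hydrogen H12, and a double bond joins C12 to a nitrogen that bears one hydrogen of its own. Its partner is `C=[CH:9][N:3](N)N`. Here C9 is the inner carbon of a vinyl group, double-bonded to a methylene end, and C9 is also bonded to N3. That nitrogen is the centre of a chain of three nitrogens: N3 carries two amino groups, and the chain bears nothing else apart from the vinyl group.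

Now we follow the arrow. Four bonds change in this step. C12-H12 breaks and N3-C9 breaks. H12-C9 forms and C12-N3 forms. The atoms C12, H12, C9 and N3 are the reacting atoms, and at the transition state they make a ring of four atoms. Two bonds break, two bonds form, and the same four atoms take part in all of them.

What stands on the right? We find `[H]/N=[C:12](/C)[N:3](N)N`, again an imine, with its methyl group and its carbon-nitrogen double bond in place, and with N3 and its two amino groups on C12 where H12 used to be. Beside it we find `C=[CH2:9]`, which is ethene: C9 has taken H12 in the place of N3. The vinyl group has gone from the nitrogen chain, and the nitrogen chain now sits on the imine carbon. Two molecules go in, two molecules come out, and the two partners have exchanged a hydrogen for a chain of nitrogens.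

The second reaction starts from a single molecule, `C=[CH:1][CH:6]1[CH2:13][C:8]1(N)O`, a cyclopropane. Its three ring atoms are C6, C13 and C8. C8 bears an amino group and a hydroxy group, C13 is a ring methylene, and C6 carries a vinyl group through C1. That atom C1 bears the hydrogen H1 and a double bond to a methylene end. Three bonds break here. C8-C6 breaks and C6-C13 breaks, and with these two the ring is gone. C1-H1 breaks as well, and C6-H1 forms: H1 goes from C1 to the atom next to it. Two other bonds change their order: C6-C1 rises to a double bond, and C8-C13 rises to a double bond.

On the right stand two molecules. One is `N[C:8](O)=[CH2:13]`, an alkene in which C8 keeps its amino and hydroxy groups and is double-bonded to C13. The other is `C=[C:1]=[CH2:6]`, allene, three carbons in a row with C1 at the centre, double-bonded to both neighbours, and with C6 at one end carrying H1. One molecule goes in, two molecules come out.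

Now the two side by side, going by the drawings alone. Each starts with a vinyl group. In the first reaction the vinyl group ends in ethene; in the second reaction it ends inside allene. Each ends as two molecules. The atoms around the change are another matter. The first reaction has four nitrogens on its left and trades one carbon-nitrogen bond for another, with a ring nowhere in its drawn molecules. The second reaction has one nitrogen and one oxygen, and it breaks two carbon-carbon bonds of a ring. The two drawings part ways in much else besides. Counting what stands left of each arrow, the first reaction starts from two molecules, the second reaction from one; in both a hydrogen is among the atoms whose bonds form or break.

All barriers here stand at ωB97M-V/def2-TZVP on geometries from B3LYP-D3(BJ)/def2-SVP in the gas phase; the first reaction's barriers are counted from the separated molecules, the second's from the minimum at the reactant end of the path. A frequency calculation at B3LYP-D3(BJ)/def2-SVP gives the zero-point and thermal terms; the temperature is 298.15 K. For the first reaction, in kcal/mol: 80.9 in electronic energy, 79.0 with zero-point energy, 78.2 as an enthalpy, 91.6 as a free energy (harmonic, 1 atm), 89.9 as a free energy (low modes after Grimme, 1 M). For the second reaction, in kcal/mol: 93.9 in electronic energy, 89.6 with zero-point energy, 89.4 as an enthalpy, 89.8 as a free energy (harmonic, 1 atm), 89.7 as a free energy (low modes after Grimme, 1 M).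

Count the molecules left of each arrow once more: the imine and its vinyl partner make two, and the cyclopropane stands alone. At 298.15 K a move of the standard state from 1 atm to 1 M takes 1.9 kcal/mol (RT ln 24.46) off a free-energy barrier where two molecules become one saddle point, as in the first reaction; where one species goes in, as in the second reaction, it changes nothing. Apart from the standard state, the last step moves the first reaction's barrier by +0.2 and the second's by -0.1 kcal/mol: the low modes' treatment after Grimme.

Setting the imine with its vinyl partner beside the cyclopropane, in electronic energy the second reaction's barrier is the higher by 13.0 kcal/mol; in free energy (low modes after Grimme, 1 M) the two lie within 1.0 kcal/mol of each other: the gap has closed to within that mark. We hold the two drawings next to each other again, the exchange across the imine carbon and the break-up of the ring. Zero-point energy changes the first reaction's barrier less the second's by +2.4, the step to enthalpy by -0.6, the step to free energy by +13.0 and the last step by -1.6 kcal/mol: +13.2 kcal/mol in all, from -13.0 kcal/mol in electronic energy to +0.2 kcal/mol in free energy (low modes after Grimme, 1 M); a plus raises the first reaction's barrier against the second's. The largest of the four parts is that of the step to free energy; what the step to free energy gives, the last step takes back in part. For the imine and its partner against the cyclopropane, going from enthalpy to free energy (harmonic, 1 atm) moves the first reaction's barrier by +13.4 and the second reaction's by +0.4 kcal/mol: the first reaction's step is the higher by 13.0 kcal/mol.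

Two molecules, the imine and its vinyl partner, are one structure at the saddle point. The first reaction's step from enthalpy to free energy (harmonic, 1 atm), +13.4 kcal/mol, by its parts: +10.7 from translation, +5.7 from rotation, -3.0 kcal/mol from vibrations. One molecule, the cyclopropane, is still one structure at its saddle point. The second reaction: translation 0.0, rotation 0.0, vibrations +0.4 kcal/mol: together the step of +0.4 kcal/mol from enthalpy to free energy (harmonic, 1 atm). Placing the two partners beside the lone cyclopropane, translation and rotation, the motion of whole molecules, move the first reaction's barrier by +16.4 and the second reaction's by 0.0 kcal/mol: in the first reaction the vibrations give back a part of what the lost motion costs. Our pair has two molecules going in on one side and one on the other, and here the step from enthalpy to free energy is the higher for the reaction from two molecules, as in 100 of 100 pairs of this kind. At the saddle point the two partners are one structure: what were free motions of two whole molecules are vibrations of one; that costs entropy, and so free energy at 298.15 K. Each drawing has a hydrogen going from one atom to another, and for these two reactions zero-point energy shifts the second reaction's barrier by -4.3 and the first reaction's by -1.9 kcal/mol; 2.4 kcal/mol lies between the two steps, and the lower one is the second reaction's.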